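Begin with me at the reactant end of the path, where every bond still stands as drawn on the left of this scheme: `CC(C)[N:2]=[N+:5]=[N-:3].C/[CH:7]=[CH:6]/OC(F)(F)F>>CC(C)[N:2]1[N:5]=[N:3][C@@H:7](C)[C@@H:6]1OC(F)(F)F`. You are looking at two molecules. One is an azide, a chain of three nitrogens with N2 at one end, N5 in the middle and N3 at the other end. N2 carries an isopropyl group, N5 carries the formal positive charge and N3 the formal negative one. The other is an alkene with the double bond C6-C7. C6 carries the oxygen of a trifluoromethoxy group, and C7 carries a methyl group. The step drawn here, read from left to right, is a 1,3-dipolar cycloaddition of an azide to an alkene.

Now read the right side of the scheme and compare it with the left, atom by atom. Two bonds form: N2-C6 and N3-C7. Those two new bonds close a ring of five atoms, running N2, N5, N3, C7, C6. C6-C7 drops to a single bond, and N2-N5 drops to a single bond as well. No hydrogen moves anywhere in the drawing, and the isopropyl, methyl and trifluoromethoxy groups stay on the atoms that carried them on the left.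

You need two conventions for the walk along the path. For the numbers ahead, take the setting, unless another is named: electronic energy, B3LYP-D3(BJ)/def2-SVP, the gas phase, with a barrier measured from the complex of the two partners. Also, by bond order is meant the Wiberg bond order in the IAO basis, by charge the IAO charge.

Now keep your eyes on two pairs of atoms, N2 with C6 and N3 with C7. In the calculation, 26% into the stretch of the path in which the bonds change, the electronic energy at B3LYP-D3(BJ)/def2-SVP in the gas phase stands at 18.5 kcal/mol above the complex of the two partners; N2-C6 is 2.27 Å long (bond order 0.18), N3-C7 is 2.30 Å long (0.19).

Where does the transition state lie? The transition state comes at 42% of the stretch of the path in which the bonds change.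

How high does it stand? The calculation gives a 20.8 kcal/mol barrier above the complex of the two partners, in electronic energy at B3LYP-D3(BJ)/def2-SVP in the gas phase. Beside that number stands a 25.4 kcal/mol barrier above the complex of the two partners, in electronic energy at ωB97M-V/def2-TZVP//B3LYP-D3(BJ)/def2-SVP in the gas phase.

How far have N2-C6 and N3-C7 come at that point? At the transition state the two forming bonds stand, on average, at 35% of their change in bond order; under 40% counts as early and over 60% as late, so it is early; the per cent of the stretch measures something else, the place on the way. Along the path the bonds change in one stage.

Now cross to the other side of the transition state and return to N2-C6 and N3-C7. There, 99% into the stretch of the path in which the bonds change, the electronic energy at B3LYP-D3(BJ)/def2-SVP in the gas phase stands at 15.4 kcal/mol below the complex of the two partners; N2-C6 is 1.55 Å long (bond order 0.94), N3-C7 is 1.53 Å long (0.95). Note that the point at 99% of that stretch is not the path's end: its energy stands 9.2 kcal/mol above the minimum at the product end of the path. For this step the calculation finds a reaction energy of -24.6 kcal/mol between the minima at the two ends of the path, in electronic energy at B3LYP-D3(BJ)/def2-SVP in the gas phase.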